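`C[n:3]1[n:2][n:4][c:6](-c2ccc(-c3ccoc3)o2)[n:7]1`

A: A methyl group sits on N3, and C6 carries a furan ring that bears a second furan ring, as drawn in `C[n:3]1[n:2][n:4][c:6](-c2ccc(-c3ccoc3)o2)[n:7]1>>C[N-:3][N+:7]#[C:6]c1ccc(-c2ccoc2)o1.[N:2]#[N:4]`.

B: What else stands next to the reacting atoms?

A: N3 has N2 and N7 as ring neighbours, and C6 has N4 and N7. The reactant ring has five members.

B: Which bonds go?

A: C6-N4 breaks and N3-N2 breaks. N2 and N4 leave as a pair, and N7 stays joined to both C6 and N3. As drawn, from left to right, this step is a loss of dinitrogen from a 2,5-disubstituted tetrazole to a nitrile imine.

B: What would one expect from these structures alone?

A: The forecaster reasoned that the ring would be a stabilised reactant and would have to give up that stabilisation before any gain from dinitrogen, so the barrier should be high. It expected the furan rings to spread the charge developing at C6 and N7 and to bring the barrier down modestly.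

B: And the two bonds that break?

A: The forecaster argued that N3-N2 would stretch first, since a single bond between two nitrogens should be weak. It expected conjugation with the ring on C6 to strengthen C6-N4, and that bond should follow.

B: Where would the transition state sit?

A: The forecaster assumed a roughly balanced reaction energy, so the transition state should sit at the middle of the path. It pictured the whole process running in one stage, with no intermediate.

B: Now the calculation. On what footing do the energies and the bonds stand?

A: For the energies, the level is B3LYP-D3(BJ)/def2-SVP in the gas phase and the energies are given in electronic energy, unless something else is named; a barrier is counted from the minimum at the reactant end of the path. For the bonds, the bond orders are of Wiberg's kind, in the IAO basis and the charges are IAO charges.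

B: Start with C6-N4 and N3-N2. Where do they stand on the climb?

A: 25% into the stretch of the path in which the bonds change, the electronic energy at B3LYP-D3(BJ)/def2-SVP in the gas phase stands at 30.4 kcal/mol above the minimum at the reactant end of the path; C6-N4 is 1.44 Å long (bond order 1.09), N3-N2 is 1.80 Å long (0.76).

B: Where does the transition state lie?

A: The transition state lies at 53% of the stretch of the path in which the bonds change. The blind forecast that the transition state would be central does not hold: judged by how far the bond changes have come at the transition state, 66% on average (under 40% early, over 60% late), the transition state is late; the per cent of the stretch says where it lies on the way, which is another measure.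

B: How high is it?

A: The calculation gives a barrier in electronic energy above the minimum at the reactant end of the path at ωB97M-V/def2-TZVP//B3LYP-D3(BJ)/def2-SVP in the gas phase that comes to 51.1 kcal/mol. The path's own figure is a barrier in electronic energy above the minimum at the reactant end of the path at B3LYP-D3(BJ)/def2-SVP in the gas phase that comes to 43.4 kcal/mol. The blind forecast of 38.0 kcal/mol for the barrier in electronic energy above the minimum at the reactant end of the path at B3LYP-D3(BJ)/def2-SVP in the gas phase lies 5.4 kcal/mol under the calculated value.

B: Do C6-N4 and N3-N2 change one after the other, or in one motion?

A: N3-N2 is half changed at 32% of the stretch of the path in which the bonds change. C6-N4 is half changed at 47% of that stretch. On the sequence, the blind forecast that N3-N2 would change before C6-N4 along the path has the numbers leaning in its favour: they put N3-N2 ahead, though not by enough on every measure for a firm call. As for the shape of the path, the forecast that the path would run in one stage holds: along the path the bonds change in one stage.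

B: On the far side of the saddle, what do C6-N4 and N3-N2 show?

A: 76% into the stretch of the path in which the bonds change, the electronic energy at B3LYP-D3(BJ)/def2-SVP in the gas phase stands at 36.5 kcal/mol above the minimum at the reactant end of the path; C6-N4 is 2.16 Å long (bond order 0.19), N3-N2 is 2.32 Å long (0.16). At 76% of that stretch the path is not yet at its end: the energy there lies 15.1 kcal/mol above the minimum at the product end of the path. The step as a whole has a reaction energy of 21.4 kcal/mol in electronic energy between the minima at the two ends of the path at B3LYP-D3(BJ)/def2-SVP in the gas phase. In electronic energy at this level, the step is more uphill than the roughly balanced one that the forecaster assumed.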